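The reactant `CO[C:9]1=[C:8](C=O)[CH2:2][C:5](=O)[O:3][CH2:1]1` is a six-membered ring that holds one oxygen atom. A methoxy group sits on C9 and a formyl group on C8, and these two carbons carry the double bond of the ring. Each of them has a methylene carbon next to it: C1 on C9 and C2 on C8. C2 is bonded to the carbonyl carbon C5, and C1 is bonded to the ring oxygen O3, so C5 and O3 belong to the ester group of the ring. With labels on the reacting atoms, the step is `CO[C:9]1=[C:8](C=O)[CH2:2][C:5](=O)[O:3][CH2:1]1>>CO[C:9]([C:8](C=O)=[CH2:2])=[CH2:1].O=[C:5]=[O:3]`. The step drawn here, read from left to right, is a retro-hetero-Diels-Alder loss of carbon dioxide from a 3,6-dihydro-2-pyranone to a diene.

Two bonds break, C2-C5 and C1-O3, and the ring comes apart into two molecules. C5 leaves with its two oxygen atoms as `O=[C:5]=[O:3]`. The four carbons C2, C8, C9 and C1 remain as the chain of the diene `[CH2:2]=[C:8](C=O)[C:9](=[CH2:1])OC`, with the methylene carbons at its ends and the methoxy and formyl groups on its two inner carbons. No pair of separate atoms becomes bonded in this step; the remaining changes are changes of order. C2-C8 rises to a double bond. C9-C1 rises to a double bond. O3-C5 rises to a double bond. C8-C9 drops to a single bond.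

Several questions are open. Where on the path does the transition state lie? How high is the barrier? Do the two breaking bonds change together or one after the other? Is there an intermediate on the way? And what is the energy balance between the two ends of the path?

For the energies that come next, unless something else is named, an energy here is an electronic energy at B3LYP-D3(BJ)/def2-SVP in the gas phase, and a barrier is counted from the minimum at the reactant end of the path. For the bonds, the charges are IAO charges and the bond orders are of Wiberg's kind, in the IAO basis. The atoms to watch are the two pairs that still tie the carbon dioxide unit to the carbon chain, C2 with C5 and C1 with O3. In the calculation, at 51% of the stretch of the path in which the bonds change the electronic energy at B3LYP-D3(BJ)/def2-SVP in the gas phase is 45.7 kcal/mol above the minimum at the reactant end of the path, with C2-C5 at 1.73 Å (bond order 0.66), C1-O3 at 2.17 Å (0.32).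

Where, then, is the transition state? The transition state lies at 52% of the stretch of the path in which the bonds change, and judged by how far the bond changes have come, the transition state is central. The climb to the transition state comes out as a 45.8 kcal/mol barrier in electronic energy above the minimum at the reactant end of the path at B3LYP-D3(BJ)/def2-SVP in the gas phase, with a 52.4 kcal/mol barrier in electronic energy above the minimum at the reactant end of the path at ωB97M-V/def2-TZVP//B3LYP-D3(BJ)/def2-SVP in the gas phase beside it.

Which of the two breaking bonds moves first? Along the path C1-O3 changes before C2-C5. The progress of each bond can be placed on the path: C1-O3 reaches half of its change at 42% of the stretch of the path in which the bonds change, and C2-C5 reaches half of its change at 61% of that stretch. As for an intermediate, the path runs in one stage.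

The next place to look lies beyond the transition state, at the same two pairs of atoms, where the carbon dioxide unit is parting from the carbon chain. On the computed path, at 99% of the stretch of the path in which the bonds change the electronic energy at B3LYP-D3(BJ)/def2-SVP in the gas phase is 20.3 kcal/mol above the minimum at the reactant end of the path, with C2-C5 at 2.32 Å (bond order 0.08), C1-O3 at 2.48 Å (0.02). At 99% of that stretch the path is not yet at its end: the energy there lies 20.7 kcal/mol above the minimum at the product end of the path. The step has a reaction energy of -0.4 kcal/mol in electronic energy between the minima at the two ends of the path at B3LYP-D3(BJ)/def2-SVP in the gas phase.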